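`[BH3-:9][NH3+:8].C/[N:1]=[CH:6]/c1cccc(F)c1>>[BH2:9][NH2:8].C[NH:1][CH2:6]c1cccc(F)c1`

`[BH3-:9][NH3+:8].C/[CH:6]=[N:1]/C>>[BH2:9][NH2:8].C[CH2:6][NH:1]C`

One class holds both reactions shown: taken from left to right as drawn, either one is a transfer of two hydrogens from an amine borane to an imine.

Same in both: the left-hand side holds the amine borane, with B9 bonded to N8, a formal minus charge on B9 and a formal plus charge on N8, next to an imine with a methyl group on N1 and a C6-N1 double bond. The right-hand side holds a neutral partner, with two hydrogens each on B9 and N8, next to a secondary amine. Bond changes, also the same for both members: H8-N1 and H9-C6 are new, H8-N8 and B9-H9 are gone, and C6-N1 drops to a single bond. Now the one group that differs. The 3-fluorophenyl member has a 3-fluorophenyl group on C6, and the methyl member has a methyl group there. On either side of the reaction, that group is bonded directly to C6, an atom whose bonds change. Inside the ring, the fluorine stands meta to the carbon bonded to C6, so it is further off from the atoms whose bonds change.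

Gas phase and electronic energy are common to the four reaction energies; the four numbers rest on the structures optimised at B3LYP-D3(BJ)/def2-SVP; which member has the lower, that is the more negative, reaction energy is said only for differences above 1.0 kcal/mol; both reaction energies are defined alike: the difference between the separate, relaxed molecules of the two sides, with the left-hand side subtracted.

The 3-fluorophenyl member has a reaction energy of -22.9 kcal/mol at B3LYP/def2-SVP, the methyl member one of -26.3 kcal/mol; the difference comes to 3.4 kcal/mol, and the lower value belongs to the methyl member.

The 3-fluorophenyl member's reaction energy at B3LYP-D3(BJ)/def2-SVP amounts to -24.0 kcal/mol, the methyl member's to -26.5 kcal/mol, so that the methyl member lies 2.5 kcal/mol lower.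

The methyl member's reaction energy less the 3-fluorophenyl member's equals the energy of an exchange on paper, in which the methyl member's reaction runs forwards and the 3-fluorophenyl member's backwards.

The 3-fluorophenyl member's reaction energy shifts by -1.1 kcal/mol between B3LYP/def2-SVP and B3LYP-D3(BJ)/def2-SVP; the methyl member's shifts by -0.2 kcal/mol; the difference between the two changes by 0.9 kcal/mol, from -3.4 kcal/mol to -2.5 kcal/mol.

Within the class (152 counted pairs from 126 reactions), by size, reaction energies shift by 0.3 kcal/mol in the median and differences change by 0.2 kcal/mol; eight in ten differences change by no more than 0.7 kcal/mol; ranking is possible at B3LYP/def2-SVP for 98 pairs: at B3LYP-D3(BJ)/def2-SVP the ranking comes out the same in 90, opposite in none, too close to call in 8; this pair was itself counted for the class.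

On a further pair from this class, estimate the difference at B3LYP-D3(BJ)/def2-SVP by the one at B3LYP/def2-SVP; eight times out of ten the two lie within 0.7 kcal/mol; of the 98 ranked pairs the ranking survives in 90; for a single reaction energy the median shift is 0.3 kcal/mol: above a difference's 0.2 kcal/mol, yet under twice that; agreement between the two settings is counted; the accuracy of either level is a separate matter.

The rule, applied to this pair, misses by 0.9 kcal/mol, outside the 0.7 kcal/mol allowed; the methyl member stays the lower member, at B3LYP/def2-SVP and at B3LYP-D3(BJ)/def2-SVP.

How often such an estimate holds was counted on some computed cases of the class; for further cases it may hold less often.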